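`CCOc1ccc[n:4]c1.C[CH2:5][Cl:3]`

Question: how high is the barrier of this substitution, and how does that number depend on the zero, the level and the medium chosen for it?

N4 of `CCOc1ccc[n:4]c1` is a ring nitrogen with no group on it, and one ring carbon separates it from the carbon that carries the ethoxy group. C5 of `C[CH2:5][Cl:3]` carries Cl3 and a methyl group. The step as drawn is `CCOc1ccc[n:4]c1.C[CH2:5][Cl:3]>>CCOc1ccc[n+:4]([CH2:5]C)c1.[Cl-:3]`: N4-C5 forms and C5-Cl3 breaks. The left side is neutral, while the right side holds a cation with a formal positive charge on N4, `CCOc1ccc[n+](CC)c1`, and the anion `[Cl-]`. As drawn, from left to right, this step is a Menshutkin-type alkylation of an azine at nitrogen by an alkyl halide.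

From these structures one would expect a single bimolecular displacement of chloride by N4. The forecaster reasoned that the ethoxy group would change the nucleophilicity of N4 only slightly. It reasoned that the methyl group next to C5 would raise the barrier. The forecaster judged that chloride would leave less readily than bromide or iodide. The forecaster concluded that the barrier would be typical of alkylations of such a ring by simple primary chlorides in a polar solvent. For the energy of the whole step, a polar medium should reward the formation of the solvated ions. The forecaster reasoned that the lost carbon-chlorine bond and the cost of charge separation would temper that gain.

Energies are given in electronic energy at ωB97M-V/def2-TZVP//B3LYP-D3(BJ)/ma-def2-SVP (with p functions on hydrogen) in a conductor-like polarizable continuum model of acetonitrile, unless something else is named, and a barrier is counted from the separated molecules; the geometries were optimised in that medium too. The calculation gives a barrier in electronic energy above the separated molecules at ωB97M-V/def2-TZVP//B3LYP-D3(BJ)/ma-def2-SVP (with p functions on hydrogen) in a conductor-like polarizable continuum model of acetonitrile that comes to 21.4 kcal/mol. On the height of the climb, the blind forecast of 25.0 kcal/mol for the barrier in electronic energy above the separated molecules at ωB97M-V/def2-TZVP//B3LYP-D3(BJ)/ma-def2-SVP (with p functions on hydrogen) in a conductor-like polarizable continuum model of acetonitrile lies 3.6 kcal/mol over the calculated value.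

The count can begin elsewhere too. The reactant end of the path is a minimum of its own, the complex of the two partners. Counted from there, the same saddle point has a barrier in electronic energy above the complex of the two partners at ωB97M-V/def2-TZVP//B3LYP-D3(BJ)/ma-def2-SVP (with p functions on hydrogen) in a conductor-like polarizable continuum model of acetonitrile that comes to 24.0 kcal/mol. Counted from the complex of the two partners the barrier in electronic energy at B3LYP-D3(BJ)/ma-def2-SVP (with p functions on hydrogen) in a conductor-like polarizable continuum model of acetonitrile is 3.4 kcal/mol higher than counted from the separated molecules. One caution: in a basis of this size each partner borrows the other's basis functions once the two are close, which lowers the complex and the transition state by a few kcal/mol against the separated molecules (basis-set superposition).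

Now the structures stay fixed and only the method behind the energy changes. Side by side, the barrier in electronic energy above the separated molecules in a conductor-like polarizable continuum model of acetonitrile, always with the saddle point and the minima on both sides as optimised at B3LYP-D3(BJ)/ma-def2-SVP (with p functions on hydrogen), comes to 13.8 kcal/mol at B3LYP-D3(BJ)/ma-def2-SVP (with p functions on hydrogen), 22.5 kcal/mol at M06-2X/def2-TZVP, 21.5 kcal/mol at ωB97X-D/def2-TZVP and 21.4 kcal/mol at ωB97M-V/def2-TZVP.

The medium comes last among the settings, with three of them on the same geometries. For the first, going from the gas phase to a conductor-like polarizable continuum model of dichloromethane at B3LYP-D3(BJ)/ma-def2-SVP (with p functions on hydrogen), both on the geometries optimised in a conductor-like polarizable continuum model of acetonitrile, in electronic energy, lowers the barrier, counted from the separated molecules, by 6.7 kcal/mol. For the second, going from the gas phase to a conductor-like polarizable continuum model of acetonitrile at B3LYP-D3(BJ)/ma-def2-SVP (with p functions on hydrogen), both on the geometries optimised in a conductor-like polarizable continuum model of acetonitrile, in electronic energy, lowers the barrier, counted from the separated molecules, by 7.5 kcal/mol. For the third, going from the gas phase to a conductor-like polarizable continuum model of water at B3LYP-D3(BJ)/ma-def2-SVP (with p functions on hydrogen), both on the geometries optimised in a conductor-like polarizable continuum model of acetonitrile, in electronic energy, lowers the barrier, counted from the separated molecules, by 7.7 kcal/mol.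

What remains is where the step leads. The step reaches a -16.4 kcal/mol reaction energy in electronic energy between the minima at the two ends of the path at ωB97M-V/def2-TZVP//B3LYP-D3(BJ)/ma-def2-SVP (with p functions on hydrogen) in a conductor-like polarizable continuum model of acetonitrile. The same path carries a -23.2 kcal/mol reaction energy in electronic energy between the minima at the two ends of the path at B3LYP-D3(BJ)/ma-def2-SVP (with p functions on hydrogen) in a conductor-like polarizable continuum model of acetonitrile. The calculation adds a -11.8 kcal/mol reaction energy in electronic energy between the separate, relaxed molecules of the two sides at ωB97M-V/def2-TZVP//B3LYP-D3(BJ)/ma-def2-SVP (with p functions on hydrogen) in a conductor-like polarizable continuum model of acetonitrile. The blind forecast of -9.0 kcal/mol for the reaction energy in electronic energy between the separate, relaxed molecules of the two sides at ωB97M-V/def2-TZVP//B3LYP-D3(BJ)/ma-def2-SVP (with p functions on hydrogen) in a conductor-like polarizable continuum model of acetonitrile lies 2.8 kcal/mol over the calculated value.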